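The question: for the step from `N=C(OC/C=C/c1ccccc1)C(Cl)(Cl)Cl` to `C=C[C@H](NC(=O)C(Cl)(Cl)Cl)c1ccccc1`, what barrier and what reaction energy does each level of theory give, and how large is each shift against the level of the optimisation?

The labelled reactant is `ClC(Cl)(Cl)[C:8](=[NH:3])[O:9][CH2:7]/[CH:4]=[CH:5]/c1ccccc1`. The trichloromethyl group sits on C8, and C8 also carries O9 and the doubly bonded nitrogen N3. O9 is joined to the methylene end C7. C7 is joined to C4, and C4 is doubly bonded to C5, which bears the phenyl ring. In the product, N3-C5 is a new bond and O9-C7 is lost. C8-O9 rises to a double bond, and C7-C4 rises to a double bond. N3-C8 drops to a single bond, and C4-C5 drops to a single bond. The step drawn here, read from left to right, is a [3,3]-sigmatropic rearrangement of an allylic imidate to an amide (the Overman type).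

The saddle point and the minima on both sides were optimised at B3LYP-D3(BJ)/def2-SVP, and every other level here is a single point on those geometries. At the saddle point the reacting atoms form a ring of six atoms, in a chair shape. How high is the barrier, and what is the reaction energy? Energies are given in electronic energy at B3LYP-D3(BJ)/def2-SVP in the gas phase, unless something else is named, and a barrier is counted from the reactant at its lowest located minimum. For this step the calculation finds a barrier in electronic energy above the reactant at its lowest located minimum at B3LYP-D3(BJ)/def2-SVP in the gas phase that comes to 29.0 kcal/mol. Between the two sides it has a reaction energy of -15.9 kcal/mol in electronic energy between the separate, relaxed molecules of the two sides at B3LYP-D3(BJ)/def2-SVP in the gas phase.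

The remaining levels pair two further functionals with two basis sets each. What does the first pairing give? On the same geometries it yields a barrier in electronic energy above the reactant at its lowest located minimum at PBE0-D3(BJ)/def2-SVP//B3LYP-D3(BJ)/def2-SVP in the gas phase that comes to 33.6 kcal/mol. For the two sides there is a reaction energy of -16.7 kcal/mol in electronic energy between the separate, relaxed molecules of the two sides at PBE0-D3(BJ)/def2-SVP//B3LYP-D3(BJ)/def2-SVP in the gas phase. Going from B3LYP-D3(BJ)/def2-SVP to PBE0-D3(BJ)/def2-SVP//B3LYP-D3(BJ)/def2-SVP, in electronic energy in the gas phase, raises the barrier, counted from the reactant at its lowest located minimum, by 4.6 kcal/mol.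

What does the same functional give with the second basis set? On the same geometries it returns a barrier in electronic energy above the reactant at its lowest located minimum at PBE0-D3(BJ)/def2-TZVP//B3LYP-D3(BJ)/def2-SVP in the gas phase that comes to 31.9 kcal/mol. Alongside it stands a reaction energy of -14.8 kcal/mol in electronic energy between the separate, relaxed molecules of the two sides at PBE0-D3(BJ)/def2-TZVP//B3LYP-D3(BJ)/def2-SVP in the gas phase. Going from B3LYP-D3(BJ)/def2-SVP to PBE0-D3(BJ)/def2-TZVP//B3LYP-D3(BJ)/def2-SVP, in electronic energy in the gas phase, raises the barrier, counted from the reactant at its lowest located minimum, by 2.9 kcal/mol.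

The other functional remains, again with each basis set in turn. The first pairing has a barrier in electronic energy above the reactant at its lowest located minimum at ωB97X-D/def2-SVP//B3LYP-D3(BJ)/def2-SVP in the gas phase that comes to 36.7 kcal/mol. The two sides come out at a reaction energy of -17.8 kcal/mol in electronic energy between the separate, relaxed molecules of the two sides at ωB97X-D/def2-SVP//B3LYP-D3(BJ)/def2-SVP in the gas phase. Going from B3LYP-D3(BJ)/def2-SVP to ωB97X-D/def2-SVP//B3LYP-D3(BJ)/def2-SVP, in electronic energy in the gas phase, raises the barrier, counted from the reactant at its lowest located minimum, by 7.7 kcal/mol.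

The final pairing yields a barrier in electronic energy above the reactant at its lowest located minimum at ωB97X-D/def2-TZVP//B3LYP-D3(BJ)/def2-SVP in the gas phase that comes to 34.8 kcal/mol. For the two sides it has a reaction energy of -16.0 kcal/mol in electronic energy between the separate, relaxed molecules of the two sides at ωB97X-D/def2-TZVP//B3LYP-D3(BJ)/def2-SVP in the gas phase. Going from B3LYP-D3(BJ)/def2-SVP to ωB97X-D/def2-TZVP//B3LYP-D3(BJ)/def2-SVP, in electronic energy in the gas phase, raises the barrier, counted from the reactant at its lowest located minimum, by 5.8 kcal/mol.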